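The forecaster saw the drawn structures, the bonds that change, the level and the medium, and it saw no computed number. That is how a chemist meets a new ring, with a pencil and a drawing. The step as drawn is `C[C:9]1=[C:1](c2cccnc2)[CH2:3][O:6][S@@:7](=O)[CH2:5]1>>C[C:9]([C:1](c1cccnc1)=[CH2:3])=[CH2:5].O=[S:7]=[O:6]`. As drawn, from left to right, this step is a retro-hetero-Diels-Alder loss of sulfur dioxide from a sultine to a diene.

Begin with the ring. The reactant has a six-membered ring made of C9, C1, C3, O6, S7 and C5. C9 and C1 are joined by the ring's double bond, C9 carries a methyl group and C1 carries a pyridyl group. C3 and C5 are both methylene carbons: C3 is tied to the ring oxygen O6, and C5 is tied to the sulfur S7. S7 carries one further oxygen outside the ring. Two bonds break, C5-S7 and C3-O6. O6 and S7 stay joined and leave as sulfur dioxide, and the four carbons C5, C9, C1 and C3 remain as the diene. C5-C9 rises to a double bond, and so do C1-C3 and O6-S7, while C9-C1 drops to a single bond. The pyridyl group stays on C1 and the methyl group stays on C9 throughout. The drawing gives these connections and nothing else. It is silent on how long the breaking bonds are at the saddle point and on how high that point lies.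

From this drawing the forecaster reasoned toward numbers. The forecaster reasoned that the carbon-oxygen bond at C3 was short and strong. It reasoned that the carbon-sulfur bond at C5 was long and weak. The forecaster concluded that C5-S7 should be essentially broken at the transition state; C3-O6 should stay a partial bond with a moderate stretch. It argued that the methyl group and the pyridyl group would help the emerging diene. The forecaster reasoned that conjugation with the pyridyl ring would help the product diene further, so the barrier should be lower than for an unsubstituted ring. The forecaster judged that the bonds would be only partly extended and the diene only partly formed; it concluded that the transition state would be central.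

Now to the optimised structures, beginning on the sulfur side of the ring. The calculation holds C5-S7 measuring 1.84 Å at the reactant end of the path and C5-S7 measuring 2.21 Å at the transition state. The forecast of 2.55 Å for C5-S7 proved 0.34 Å too long.

At the oxygen end, the computed geometry has C3-O6 measuring 1.42 Å at the reactant end of the path and C3-O6 measuring 2.00 Å at the transition state. The forecast of 2.05 Å for C3-O6 proved 0.05 Å too long, which counts as a hit.

Those are distances, and the next question is the height of the climb. Unless the sentence names something else, read every energy as electronic energy at ωB97M-V/def2-TZVP on geometries from B3LYP-D3(BJ)/def2-SVP in the gas phase and every barrier as measured from the reactant at its lowest located minimum. Going through the methods, with the saddle point and the minima on both sides kept as optimised at B3LYP-D3(BJ)/def2-SVP, the barrier in electronic energy above the reactant at its lowest located minimum in the gas phase comes to 17.7 kcal/mol at B3LYP-D3(BJ)/def2-SVP, 17.1 kcal/mol at B3LYP-D3(BJ)/6-31G(d), 14.3 kcal/mol at B3LYP-D3(BJ)/def2-TZVP, 25.7 kcal/mol at ωB97X-D/def2-SVP and 22.7 kcal/mol at ωB97M-V/def2-TZVP. The blind forecast of 21.0 kcal/mol for the barrier in electronic energy above the reactant at its lowest located minimum at ωB97M-V/def2-TZVP//B3LYP-D3(BJ)/def2-SVP in the gas phase proved 1.7 kcal/mol too low, which counts as a hit.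

The step as a whole is the next thing to weigh. For the two sides, the calculation reports a 10.3 kcal/mol reaction energy at ωB97M-V/def2-TZVP//B3LYP-D3(BJ)/def2-SVP in the gas phase, in electronic energy, between the separate, relaxed molecules of the two sides.

Solvent comes next. At B3LYP-D3(BJ)/def2-SVP, in electronic energy, the SMD (solvation model based on density) continuum model of acetonitrile in place of the gas phase raises the barrier, counted from the reactant at its lowest located minimum, by 1.1 kcal/mol. At B3LYP-D3(BJ)/def2-SVP, in electronic energy, the SMD (solvation model based on density) continuum model of toluene in place of the gas phase moves the barrier, counted from the reactant at its lowest located minimum, by 1.0 kcal/mol: the two values count as about the same.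

What remains is the look of the saddle point itself. For that, the charges are IAO charges and the bond orders are of Wiberg's kind, in the IAO basis, at B3LYP-D3(BJ)/def2-SVP. The saddle point has C5-S7 with a bond order of 0.45 at the transition state and C3-O6 with a bond order of 0.38. Along the carbon chain of the coming diene it has C5-C9 with a bond order of 1.33, C1-C3 with a bond order of 1.42 and C9-C1 with a bond order of 1.37. The link between the ring oxygen and sulfur shows O6-S7 with a bond order of 1.11.

A chemist also asks where the charge sits. At the ring oxygen the calculation places O6 with a charge of -0.56 e at the reactant end of the path and O6 with a charge of -0.70 e at the transition state. At the methylene carbon attached to that oxygen it places C3 with a charge of -0.05 e at the reactant end of the path and C3 with a charge of -0.12 e at the transition state. The sulfur has S7 with a charge of 1.25 e at the reactant end of the path and S7 with a charge of 1.27 e at the transition state.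

Reactant and saddle point can now be set against each other bond by bond. C5-S7 stands at 51% of its change in bond order at the transition state, and C3-O6 stands at 61% of its change in bond order. On average the two breaking bonds stand at 56% of their change in bond order. The blind forecast that the transition state would be central holds: the saddle point is central.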